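Two bonds have to be made in `[CH:7]#[N+:9][CH2-:4].C1COC([C:3]#[CH:8])O1>>C1COC([C:3]2=[CH:8][CH:7]=[N:9][CH2:4]2)O1`: C7-C8 and C4-C3, and as drawn none has to be broken outright. As drawn, from left to right, this step is a 1,3-dipolar cycloaddition of a nitrile ylide to an alkyne. The ylide, `[CH:7]#[N+:9][CH2-:4]`, is a chain of three heavy atoms. C7 carries one hydrogen and is triply bonded to N9; N9 bears a positive formal charge and is singly bonded to C4, a methylene end with a negative formal charge. Neither end of this chain bears a group beyond its hydrogens, so C7 and C4 are unsubstituted. The alkyne, `[CH:8]#[C:3]C1OCCO1`, is terminal. C8 carries one hydrogen, and C3 carries the sole substituent of the step. That substituent is a saturated five-membered ring of three carbons and two oxygen atoms. It is attached through the ring carbon that stands between the two oxygen atoms, and that carbon also holds one hydrogen; the other two ring carbons are methylene groups joined to each other. Next to C3 there is thus a carbon with two oxygen neighbours, and each oxygen atom lies two bonds from C3. The pairing of ends is fixed by the drawing: C4, the methylene end, bonds to C3, the substituted alkyne carbon, and C7 bonds to C8, the carbon with the hydrogen. In the product, `[CH:7]1=[N:9][CH2:4][C:3](C2OCCO2)=[CH:8]1`, these bonds close a ring that runs from C3 through C8, C7, N9 and C4 back to C3. The product as drawn holds two five-membered rings, the new one and the one carried over from the alkyne. The C8-C3 triple bond of the alkyne is drawn as a double bond in the product, and the link between C7 and N9 is drawn double where the ylide has it triple. The product carries no formal charges. C3 keeps its ring substituent, C4 its two hydrogens, and C7 and C8 one hydrogen each. The oxygen-bearing ring takes no part in the bond changes as drawn. What remains to be read from the computed path is where between these two ends its saddle point lies. Counted from the complex of the two partners, the energies are electronic, at B3LYP-D3(BJ)/def2-SVP in the gas phase; how far a bond has come is measured by the share made of its change in Wiberg bond order from end to end of the path. 9.7 kcal/mol up to the saddle point, -90.4 kcal/mol from end to end of the path. The saddle point has C7-C8 at 2.45 Å (bond order 0.22) and C4-C3 at 2.46 Å (bond order 0.20). There the two forming bonds have come 20% of their way on the mean; in its class, 207 steps computed alike, the median is 19% and eight of ten lie between 16% and 20%: this step lies at the upper edge of that span, within a point of its end. Up to a reaction energy of -86.8 kcal/mol, their median, these steps make up the more downhill half, with saddle points at a median of 18%; the other half at 19%: within a point of each other: in this class the two halves do not part; this step is of the more downhill half. Beside two other classes computed alike, from the most downhill on, each with its median reaction energy and the median of how far the bonds have come at its saddle points: this step's own class, 207 steps: -86.8 kcal/mol, 19%; 32 steps of the kind a cycloreversion of a primary ozonide to a carbonyl oxide and a carbonyl compound: -10.1 kcal/mol, 54%; 227 steps of the kind a loss of carbon monoxide from a pyrrole-2,3-dione to an imidoylketene: +38.0 kcal/mol, 74%. In this step's class the bonds have come within 3 points of the class's median in eight of ten or more of the steps: so much to allow for on a next step of the class. At the more reliable ωB97M-V/def2-TZVP the median reaction energy for the loss of carbon monoxide from a pyrrole-2,3-dione to an imidoylketene would be about +29 kcal/mol in place of +38.0 kcal/mol.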